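In `C[N:8]([SiH3:1])[C:5](OCc1ccccc1)=[O:2]>>C/[N:8]=[C:5](\OCc1ccccc1)[O:2][SiH3:1]` the bond to be made is Si1-O2 and the bond to be broken is Si1-N8. As drawn, from left to right, this step is a 1,3-shift of a silyl group from nitrogen to oxygen. The reactant is an open-chain carbamate. Its nitrogen, N8, carries three groups: a methyl group, a silyl group through Si1, and the carbonyl carbon C5. No hydrogen stands on N8. C5 is double-bonded to the carbonyl oxygen O2 and single-bonded to N8 and to a second oxygen, which carries a benzyl group: a methylene carbon attached to a six-membered phenyl ring. Si1 bears three hydrogens besides N8. O2 is terminal, attached to C5 alone. The reacting atoms thus make up the chain Si1, N8, C5, O2, and N8 and O2 are both neighbours of C5, so the silyl group passes between two atoms attached to the same carbon. Four bonds change. Si1-N8 breaks and Si1-O2 forms. N8-C5 rises to a double bond, and C5-O2 drops to a single bond. The methyl group, the three hydrogens on silicon and the benzyloxy group appear in none of these changes. In the product, N8 bears the methyl group and a double bond to C5, and O2 links C5 to Si1. As drawn, the methyl group on N8 stands cis to the benzyloxy group and trans to O2 across the new double bond. Both molecules are neutral, and they are isomers. On geometries from B3LYP-D3(BJ)/def2-SVP throughout: electronic energies in the gas phase, with barriers from the reactant at its lowest located minimum. At M06-2X/def2-TZVP this step's barrier is 19.2 kcal/mol, at ωB97M-V/def2-TZVP 17.7 kcal/mol: a move by -1.5 kcal/mol. Of its class 92 steps are computed alike: for them that move has a median of -1.3 kcal/mol, and eight of ten lie between -1.7 kcal/mol and -0.8 kcal/mol: this step lies inside that span. What to allow for on a next step of this class computed alike: 0.5 kcal/mol around the barrier at M06-2X/def2-TZVP with the class's median added, as in eight of ten or more of these steps. For this step the sum is 17.9 kcal/mol and the barrier at ωB97M-V/def2-TZVP 17.7 kcal/mol: 0.2 kcal/mol apart, within the allowance; taken as it is, the barrier at M06-2X/def2-TZVP misses that at ωB97M-V/def2-TZVP by 1.5 kcal/mol; this step is one of the 92 steps counted.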